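The bonds to be made and broken run between the named atoms of this reaction: `C[Se@:8](=[O:3])[CH2:6][CH2:4]c1ccco1>>C[Se:8][OH:3].c1coc([CH:4]=[CH2:6])c1`. The step drawn here, read from left to right, is a selenoxide syn elimination. One bond has to form, H4-O3, and two have to break, H4-C4 and C6-Se8. Two further bonds change their order: C4-C6 rises to a double bond, and Se8-O3 drops to a single bond. The reactant `C[Se@:8](=[O:3])[CH2:6][CH2:4]c1ccco1` is one molecule, with a chain of two carbons between the selenium atom and a furan ring. Se8 carries a methyl group, the doubly bonded oxygen O3 and the methylene carbon C6, and the drawn structure gives Se8 a defined configuration. C6 bears two hydrogens and is joined to C4. C4 also bears two hydrogens, one of them the named H4, and is attached to the furan ring at the ring carbon next to the ring oxygen. That ring has five members, four carbons and one oxygen, and none of its bonds stands among those that change. The methyl group on Se8 also stays in place. The hydrogen H4 has to pass from C4 to O3, and at the saddle point the reacting atoms H4, O3, Se8, C6 and C4 form a ring of five atoms. Two molecules come out of the step. In `C[Se:8][OH:3]`, Se8 bears the methyl group and a hydroxyl group made up of O3 and the former H4. In `[CH2:6]=[CH:4]c1ccco1`, the furan ring bears a vinyl group, attached through C4, with a methylene end at C6. Electronic energies in the gas phase, barriers from the reactant at its lowest located minimum; both levels on geometries from B3LYP-D3(BJ)/def2-SVP. This step's barrier reads 15.8 kcal/mol at B3LYP-D3(BJ)/def2-SVP and 18.8 kcal/mol at B3LYP-D3(BJ)/def2-TZVP, a move by +3.0 kcal/mol. Eight of ten of the 62 steps of its class computed alike show a move between +1.8 kcal/mol and +3.2 kcal/mol, with a median of +2.6 kcal/mol: this step lies inside that span. For a next step of this class computed alike: add the class's median to the barrier at B3LYP-D3(BJ)/def2-SVP and allow for 0.8 kcal/mol: in eight of ten or more of these steps the sum lay that near the barrier at B3LYP-D3(BJ)/def2-TZVP. On this step itself 15.8 kcal/mol with the median added gives 18.4 kcal/mol, 0.4 kcal/mol from the 18.8 kcal/mol at B3LYP-D3(BJ)/def2-TZVP: within that allowance; with nothing added the two barriers lie 3.0 kcal/mol apart; this step is itself among the 62 steps counted.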